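`C[C:9]1=[CH:4][C@@H:7](C2OCCO2)[O:1]1>>C[C:9](/[CH:4]=[CH:7]/C1OCCO1)=[O:1]`

`C[C:9]1=[CH:4][C@@H:7](c2ccncc2)[O:1]1>>C[C:9](/[CH:4]=[CH:7]/c1ccncc1)=[O:1]`

Taken from left to right as drawn, the one reaction is a four-electron ring opening of a 2H-oxete and so is the other.

The single change between the two structures is the group on C7. The 1,3-dioxolan-2-yl member carries there a saturated five-membered ring with two oxygen atoms, bonded through the carbon between them; the 4-pyridyl member carries a six-membered ring with one nitrogen atom, bonded through the carbon opposite that nitrogen. On the left-hand side of each reaction stands a four-membered ring of O1, C7, C4 and C9, with a double bond between C9 and C4 and a methyl group on C9. On the right-hand side stands an open chain, a methyl ketone with C9 as its carbonyl carbon and a double bond between C4 and C7. The bond changes are the same in both reactions: O1-C7 breaks, O1-C9 rises to a double bond, C4-C7 rises to a double bond, and C9-C4 drops to a single bond. The changed group stands directly on C7, an atom whose bonds change, on both sides. On the left-hand side C7 is a stereocentre in the ring, bonded to O1; on the right-hand side C7 is an alkene carbon, with the group trans to C9 across the C4-C7 double bond.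

The structures of reactants and products were optimised once, in the gas phase, and both media use them; right-hand side less left-hand side, taken between the reactant and the product, each at its lowest located minimum: that is either member's reaction energy; reaction energies are ranked with their signs, the more negative being the lower, and not ranked at 1.0 kcal/mol or less apart; only the medium changes; the reaction energies stay electronic and at B3LYP-D3(BJ)/def2-SVP.

Taken in the gas phase, the reaction energy is -25.8 kcal/mol in the 1,3-dioxolan-2-yl member's case and -30.8 kcal/mol in the 4-pyridyl member's: the 4-pyridyl member is lower in reaction energy by 5.0 kcal/mol.

In a conductor-like polarizable continuum model of acetonitrile the 1,3-dioxolan-2-yl member shows a reaction energy of -27.4 kcal/mol, the 4-pyridyl member one of -32.6 kcal/mol; the two differ by 5.2 kcal/mol, with the 4-pyridyl member the lower.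

Run the 4-pyridyl member's reaction forwards and the 1,3-dioxolan-2-yl member's backwards, on paper: the energy of that exchange is the 4-pyridyl member's reaction energy less the 1,3-dioxolan-2-yl member's.

As the medium changes, the 1,3-dioxolan-2-yl member's reaction energy shifts by -1.6 kcal/mol, the 4-pyridyl member's by -1.8 kcal/mol: the difference goes from -5.0 kcal/mol to -5.2 kcal/mol, a change of 0.2 kcal/mol.

For this class the count runs over 368 pairs, which draw on 264 reactions: signs aside, the median is 1.0 kcal/mol for a reaction energy's shift and 0.6 kcal/mol for a difference's change, and 1.1 kcal/mol bounds the change in eight pairs out of ten; 303 pairs can be ranked in the gas phase, and in the conductor-like model of acetonitrile the ranking is unchanged in 289, reversed in none and lost, as too close, in 14; this pair was itself counted.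

For one more pair from the class, no correction is applied: the difference in the gas phase is taken over in the conductor-like model of acetonitrile, and eight times out of ten that misses by 1.1 kcal/mol or less; the lower member stays the lower in 289 of 303 pairs that can be ranked; one reaction energy alone shifts by 1.0 kcal/mol in the median, more than the 0.6 kcal/mol of a difference but short of double; whether the continuum model is right in itself, these counts do not say.

The rule, applied to this pair, misses by 0.2 kcal/mol, within the 1.1 kcal/mol allowed; the ranking is the same both times: the 4-pyridyl member lies lower in the gas phase and in the conductor-like model of acetonitrile.

How often such an estimate holds was counted on some computed cases of the class; for further cases it may hold less often.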